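`c1(oc(-c2c(C)cc(-c3c(C)nn(c3C)C)cc2)nn1)N(C)Cc1cn2[c:6]([CH:2]3[CH2:5][CH2:3][N:7]([CH2:1][CH2:4]3)[CH3:8])cnc2cc1`

The part that moves is the saturated ring C4-C1-N7-C3-C5-C2 of this molecule, with the methyl C8 on N7 and the fused aromatic bicycle attached to C2 through C6: `c1(oc(-c2c(C)cc(-c3c(C)nn(c3C)C)cc2)nn1)N(C)Cc1cn2[c:6]([CH:2]3[CH2:5][CH2:3][N:7]([CH2:1][CH2:4]3)[CH3:8])cnc2cc1`

What happens here is a piperidine ring leaving its chair. Four ring atoms, C1, C3, C4 and C5, are methylene carbons, N7 is the tertiary ring nitrogen, and C2 is the ring methine, while the oxadiazole and the pyrazole lie far along the chain from C6. The chair is the one in which C8 on N7 is equatorial and C6 on C2 is equatorial.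

The forecaster saw two groups at opposite ends of the ring, the little methyl on N7 and the large fused aromatic system on C2, and took both to sit equatorial. Leaving the chair, it reasoned, forced a stretch of the ring towards eclipsing through a half-chair-like crest, at a mostly torsional cost, as in the all-carbon ring. The nitrogen, it thought, softened that cost a little, with shorter bonds, softer torsions about them, a lone pair in place of a hydrogen, and some freedom to pyramidalise or flatten, and it therefore placed the barrier a little below the cyclohexane value. It judged that the methyl stayed pseudo-equatorial at almost no charge, and that the aromatic group, with its peri hydrogen and ring nitrogen beside the ring, turned about C2-C6 to ease contacts with the hydrogens on C4 and C5 for only a trifle of energy. The oxadiazole and pyrazole portions it regarded as spectators, too remote to attract the ring. Finally it placed the twist-boat well above the chair, through residual eclipsing and flagpole-type contacts, with a small extra amount from the large group.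

The neural network potential OrbMol v2 supplied structures and energies. A chair stands at the start and a twist-boat at the end. The potential stands in for ωB97M-V with def2-TZVPD. The ring's puckering amplitude reads 0.59 Å at the saddle point, against 0.58 Å in the chair and 0.78 Å in the twist-boat. The total of the bond angles around N7 moves from about 330° through 337° in the transition structure to about 335°. The scale is gas-phase electronic energy, from the starting minimum. The transition state carries a 12.9 kcal/mol barrier. The path began from a single initial conformer. The guess of 10.3 kcal/mol for the barrier turned out 2.6 kcal/mol too low. The end lies 7.4 kcal/mol above the start, leaving 5.5 kcal/mol for the reverse step. The guess of 5.8 kcal/mol for the end minus the start lay 1.6 kcal/mol too low. The other chair lies beyond this step and was not calculated.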